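For the step `C1CC([NH2+:4][BH3-:6])C1.[CH2:1]=[O:8]>>C1CC([NH:4][BH2:6])C1.[CH3:1][OH:8]`, how high is the barrier, how long are the changing bonds at the transition state, and how far along is that transition state?

The forecaster reasoned that the formal negative charge on boron would make H6 hydridic. It reasoned that the formal positive charge on nitrogen would make H4 acidic. The forecaster concluded that both transfers would be matched to the polarity of the carbon-oxygen double bond. It judged that the carbonyl carbon would accept the hydride easily. The forecaster expected the hydride transfer to run ahead of the proton transfer. It reasoned that negative charge building on oxygen would then pull the proton over. At the transition state B6-H6 should be clearly stretched, and H4-O8 should still be long. The transition state as a whole was expected to be central, with the old bonds partly broken and the new ones partly made. The forecaster judged that the electronic cost of such a matched transfer would be moderate. It reasoned that bringing two molecules into an ordered ring would cost substantial entropy on top of that. The forecaster inferred its barrier from those two costs.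

As drawn, from left to right, this step is a transfer of two hydrogens from an amine borane to a carbonyl group.

Partner A is `[BH3-:6][NH2+:4]C1CCC1`, which bears B6, N4, H6 and H4, and partner B is `[CH2:1]=[O:8]`, which bears C1 and O8. Partner A carries a cyclobutyl ring of four carbon atoms. In the same molecule, H6 is bonded to B6, H4 is bonded to N4, and B6 and N4 are bonded to each other. In partner B, C1 and O8 are joined by a double bond. Reading the two sides of the arrow, H6-C1 and H4-O8 form, B6-H6 and H4-N4 break, and C1-O8 drops to a single bond. The products are `BNC1CCC1` and `CO`.

The calculation locates a saddle point with a single imaginary frequency of 630i cm-1, and the path has a single stage. Take the bond that gives up the hydride: the path has B6-H6 measuring 1.23 Å at the reactant end of the path and B6-H6 measuring 1.38 Å at the transition state. The forecast of 1.40 Å for B6-H6 was 0.02 Å too long, which counts as a hit. The receiving carbon shows H6-C1 measuring 1.38 Å, and next comes H6-C1 measuring 1.11 Å at the product end of the path. On the nitrogen side, the computed path has H4-N4 measuring 1.03 Å at the reactant end of the path and H4-N4 measuring 1.13 Å at the transition state. The oxygen end of that transfer has H4-O8 measuring 1.40 Å. The forecast of 1.45 Å for H4-O8 was 0.05 Å too long, which counts as a hit. Next comes H4-O8 measuring 0.97 Å at the product end of the path.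

Does charge pass between the partners on the way up? Here the bond orders are of Wiberg's kind, in the IAO basis and the charges are IAO charges, at B3LYP-D3(BJ)/def2-SVP. At the saddle point, partner A has given up 0.29 e of charge at the transition state, and partner B has taken up 0.29 e of charge at the transition state. The carbonyl oxygen goes with a charge of -0.36 e on O8 at the reactant end of the path and a charge of -0.54 e on O8 at the transition state, and its carbon with a charge of 0.16 e on C1 at the reactant end of the path and a charge of 0.05 e on C1 at the transition state.

The frontier orbitals belong beside these charges. Partner A has the HOMO of partner A at -7.3 eV at B3LYP-D3(BJ)/def2-SVP and the LUMO of partner A at 0.6 eV at B3LYP-D3(BJ)/def2-SVP. Partner B has the HOMO of partner B at -7.4 eV at B3LYP-D3(BJ)/def2-SVP and the LUMO of partner B at -1.3 eV at B3LYP-D3(BJ)/def2-SVP. The gap from the HOMO of partner A to the LUMO of partner B at B3LYP-D3(BJ)/def2-SVP, 6.0 eV, is smaller than the gap from the HOMO of partner B to the LUMO of partner A at B3LYP-D3(BJ)/def2-SVP, 8.0 eV.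

Now for the energies: unless something else is named, an energy here is a free energy (harmonic, 1 atm) at ωB97M-V/def2-TZVP on geometries from B3LYP-D3(BJ)/def2-SVP in the gas phase, and a barrier is counted from the separated molecules. Reshaping the partners comes at a price, and partner A needs 18.2 kcal/mol of electronic energy to distort partner A into its transition-state shape at B3LYP-D3(BJ)/def2-SVP in the gas phase. Partner B needs 12.4 kcal/mol of electronic energy to distort partner B into its transition-state shape at B3LYP-D3(BJ)/def2-SVP in the gas phase. Against these costs stands an electronic interaction energy of -35.5 kcal/mol between the two distorted partners at the transition state at B3LYP-D3(BJ)/def2-SVP in the gas phase. For the step as drawn, the computed result is a -25.7 kcal/mol reaction energy in free energy (harmonic, 1 atm) between the separate, relaxed molecules of the two sides at ωB97M-V/def2-TZVP//B3LYP-D3(BJ)/def2-SVP in the gas phase. The climb to the saddle point comes out as a 13.6 kcal/mol barrier in free energy (harmonic, 1 atm) above the separated molecules at ωB97M-V/def2-TZVP//B3LYP-D3(BJ)/def2-SVP in the gas phase. The blind forecast of 26.0 kcal/mol for the barrier in free energy (harmonic, 1 atm) above the separated molecules at ωB97M-V/def2-TZVP//B3LYP-D3(BJ)/def2-SVP in the gas phase was 12.4 kcal/mol too high.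

What remains is the look of the transition state, and the bond orders answer that. The two bonds being made show an H6-C1 bond order of 0.44 at the transition state and an H4-O8 bond order of 0.26. The two bonds being broken show a B6-H6 bond order of 0.51 and an H4-N4 bond order of 0.62. Beside them stand a C1-O8 bond order of 1.40 and a B6-N4 bond order of 0.91. Measured against the product values, H6-C1 has covered 46% of the way to its product bond order, and B6-H6 has covered 48% of the way to its product bond order. For the transfer between nitrogen and oxygen, H4-O8 has covered 26% of the way to its product bond order, and H4-N4 has covered 26% of the way to its product bond order. The four changes combine into a synchronicity of 0.81 at the transition state. The four forming and breaking bonds have made 37% of their change in bond order on average at the transition state. The blind forecast that the transition state would be central does not hold: this is an early transition state.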